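What has to happen to the bonds in `C[S@:9]([CH2:6][C:2](c1cccnc1)=[CH2:4])=[O:7]>>C[S:9][O:7][CH2:4][C:2](c1cccnc1)=[CH2:6]`, and what barrier does that step have?

One bond has to be made, C4-O7, and one has to be broken, C6-S9. The step drawn here, read from left to right, is a [2,3]-sigmatropic rearrangement of an allylic sulfoxide or selenoxide (the Mislow-Evans type).

Start with the reactant. S9 is drawn as a stereocentre. It bears a methyl group, O7 through a double bond, and the methylene carbon C6. C6 is joined to C2, and C2 is an alkene carbon: it has a double bond to the terminal methylene carbon C4. C2 also bears a pyridine ring, bound through a ring carbon that is separated from the ring nitrogen by one further carbon. The three carbons C6, C2 and C4 make up the allyl unit, with sulfur on C6 and nothing but hydrogen on C4.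

O7 and C4 have no bond between them in the reactant. The chain that links them runs O7, S9, C6, C2, C4. At the saddle point the reacting atoms form a ring of five atoms.

Three further bonds change their order in the same step. C2-C6 rises to a double bond, C4-C2 drops to a single bond, and S9-O7 drops to a single bond. The methyl group and the pyridine ring stay attached as they were, to sulfur and to C2.

New in the product is the bond C4-O7. O7 now bridges S9 and C4, S9 bears the methyl group and O7 and is no longer a stereocentre, and C6 is the terminal methylene carbon of the alkene.

Both barriers are electronic energies in the gas phase, counted from the reactant at its lowest located minimum, on geometries from B3LYP-D3(BJ)/def2-SVP. 14.3 kcal/mol at B3LYP-D3(BJ)/def2-SVP, 26.4 kcal/mol at ωB97M-V/def2-TZVP: this step's barrier moves by +12.1 kcal/mol between the two. Eight of ten of the 99 steps of its class computed alike show a move between +7.3 kcal/mol and +13.6 kcal/mol, with a median of +12.1 kcal/mol: this step lies inside that span. In eight of ten or more of these steps the class's median, added to the barrier at B3LYP-D3(BJ)/def2-SVP, gave the barrier at ωB97M-V/def2-TZVP to within 4.8 kcal/mol: on a next step of the class computed alike allow for that much. On this step itself 14.3 kcal/mol with the median added gives 26.4 kcal/mol, 0.0 kcal/mol from the 26.4 kcal/mol at ωB97M-V/def2-TZVP: within that allowance; without the median added the miss is 12.1 kcal/mol; this step is itself among the 99 steps counted.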